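`C/[CH:8]=[CH:5]\CC#N.N#Cc1cccc([C:3](=[O:2])[O:7][OH:6])c1>>C[C@H:8]1[C@@H:5](CC#N)[O:6]1.N#Cc1cccc([C:3]([OH:2])=[O:7])c1`

`C/[CH:8]=[CH:5]\Br.N#Cc1cccc([C:3](=[O:2])[O:7][OH:6])c1>>C[C@@H:8]1[C@H:5](Br)[O:6]1.N#Cc1cccc([C:3]([OH:2])=[O:7])c1`

Read from left to right, both reactions drawn here are of one class: each is an epoxidation of an alkene by a peracid (the Prilezhaev reaction).

The cyanomethyl member and the bromo member have the same oxidant: a benzene ring with a cyano group and, meta to it, a peracid group. In that group C3 carries a carbonyl oxygen, O2, and another oxygen, O7, which is tied to O6, and O6 carries the hydrogen H6. The other partner in each case is an alkene with a C8-C5 double bond and a methyl group on C8. The bond changes are the same in both members. O6 is the oxygen handed over: C8-O6 forms and C5-O6 forms, while O6-O7 breaks and O6-H6 breaks. H6 ends up on the carbonyl oxygen, where H6-O2 forms. C8-C5 drops to a single bond, O7-C3 rises to a double bond and C3-O2 drops to a single bond. The one change is the group on C5. The cyanomethyl member has a methylene there that carries a cyano group; the bromo member has a bromine atom. In each member the group sits directly on a reacting atom, one that gains a bond to oxygen. The alkene becomes an epoxide, a three-membered ring of two carbons and one oxygen, and the peracid becomes the carboxylic acid, with the cyano group on its ring untouched.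

No structure is optimised anew for either level: the geometries are those of B3LYP-D3(BJ)/def2-SVP; two barriers that lie 1.0 kcal/mol or less apart count as too close to call; electronic energy and the gas phase hold for every barrier here; a barrier means, for both members, the height above the separated molecules. At B3LYP-D3(BJ)/def2-SVP, the cyanomethyl member has a barrier of 9.5 kcal/mol and the bromo member one of 12.5 kcal/mol, a gap of 3.0 kcal/mol with the cyanomethyl member as the lower. At B3LYP-D3(BJ)/def2-TZVP the barrier is 10.9 kcal/mol for the cyanomethyl member and 13.6 kcal/mol for the bromo member; the cyanomethyl member's is the lower by 2.7 kcal/mol. Set against B3LYP-D3(BJ)/def2-SVP, B3LYP-D3(BJ)/def2-TZVP moves the cyanomethyl member's barrier by +1.4 kcal/mol and the bromo member's by +1.1 kcal/mol; with its sign, as the bromo member's barrier less the cyanomethyl member's, the gap reads +3.0 kcal/mol and then +2.7 kcal/mol: a move of 0.3 kcal/mol. Among 551 counted pairs that 404 reactions of the class form, by size, the median move is 1.8 kcal/mol for a barrier and 0.5 kcal/mol for a gap, and eight gaps of ten move by 1.0 kcal/mol or less; counted over the 390 pairs whose gap is called at B3LYP-D3(BJ)/def2-SVP: the same order at B3LYP-D3(BJ)/def2-TZVP in 355, the other order in none, too close to call in 35; this pair is among those counted. When a further pair of the class is taken up, the gap at B3LYP-D3(BJ)/def2-SVP stands for the gap at B3LYP-D3(BJ)/def2-TZVP, give or take 1.0 kcal/mol in eight cases of ten; the barriers themselves move at least twice as far: 1.8 kcal/mol in the median against 0.5 kcal/mol; these numbers leave aside how near either level comes to the truth. With 0.3 kcal/mol, the move of this pair's gap lies within the 1.0 kcal/mol that eight of ten keep; the order of the two holds, with the cyanomethyl member the lower at B3LYP-D3(BJ)/def2-SVP as at B3LYP-D3(BJ)/def2-TZVP.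

How often such an estimate holds was counted on some computed cases of the class; for further cases it may hold less often.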